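A: Start with the drawing: `CCC[C:3](=[O:7])[C:2](C)(C)[B:4](C)C>>CCC[C:3]([O:7][B:4](C)C)=[C:2](C)C`. C2 carries two methyl groups and B4, and it is bonded to C3. C3 carries a propyl chain and a double bond to O7, while B4 carries two methyl groups of its own.

B: So what has to change between the two sides?

A: B4-C2 breaks and B4-O7 forms. C3-O7 drops to a single bond, and C2-C3 rises to a double bond. As drawn, from left to right, this step is a 1,3-shift of boron from carbon to oxygen in an alpha-boryl ketone.

B: What would somebody expect with only those structures to look at?

A: The forecaster pictured a transition state in which the lone pair on O7 reached the empty orbital on boron. It reasoned that the two atoms could approach with slight distortion. The forecaster argued that a boron-oxygen bond should be stronger than a boron-carbon bond. The forecaster thought that this gain should outweigh the carbonyl double bond given up, and that the step should run clearly downhill. The forecaster concluded with a figure for the barrier and a figure for the reaction energy.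

B: Then let us have the climb. What are the terms of the count?

A: The level is ωB97M-V/def2-TZVP//B3LYP-D3(BJ)/def2-SVP in the gas phase, the energies are given in electronic energy and a barrier is counted from the reactant at its lowest located minimum, unless something else is named. The saddle point comes with a 10.1 kcal/mol barrier in electronic energy above the reactant at its lowest located minimum at ωB97M-V/def2-TZVP//B3LYP-D3(BJ)/def2-SVP in the gas phase. The blind forecast of 12.0 kcal/mol for the barrier in electronic energy above the reactant at its lowest located minimum at ωB97M-V/def2-TZVP//B3LYP-D3(BJ)/def2-SVP in the gas phase turned out 1.9 kcal/mol too high, which counts as a hit.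

B: Is that the one possible starting point?

A: The reactant end of the path is a minimum of its own. Counted from it, the calculation has an 8.5 kcal/mol barrier in electronic energy above the minimum at the reactant end of the path at ωB97M-V/def2-TZVP//B3LYP-D3(BJ)/def2-SVP in the gas phase.

B: Now keep the structures and change the method.

A: Keeping the structures of the saddle point and of the minima on both sides as B3LYP-D3(BJ)/def2-SVP gave them, the barrier in electronic energy above the reactant at its lowest located minimum in the gas phase is 11.1 kcal/mol at B3LYP-D3(BJ)/def2-SVP, 9.3 kcal/mol at B3LYP/6-31G(d), 11.3 kcal/mol at B3LYP-D3(BJ)/6-31G(d), 8.6 kcal/mol at M06-2X/6-31G(d) and 10.1 kcal/mol at ωB97M-V/def2-TZVP.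

B: Take them one at a time against the reference.

A: With B3LYP-D3(BJ)/def2-SVP as the reference, B3LYP/6-31G(d)//B3LYP-D3(BJ)/def2-SVP gives a barrier, counted from the reactant at its lowest located minimum, that is 1.8 kcal/mol lower, in electronic energy in the gas phase.

B: The next one?

A: With B3LYP-D3(BJ)/def2-SVP as the reference, B3LYP-D3(BJ)/6-31G(d)//B3LYP-D3(BJ)/def2-SVP moves the barrier, counted from the reactant at its lowest located minimum, by no more than 0.2 kcal/mol, in electronic energy in the gas phase: the two values count as about the same.

B: And the last of them?

A: With B3LYP-D3(BJ)/def2-SVP as the reference, M06-2X/6-31G(d)//B3LYP-D3(BJ)/def2-SVP gives a barrier, counted from the reactant at its lowest located minimum, that is 2.5 kcal/mol lower, in electronic energy in the gas phase.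

B: What happens once a continuum surrounds the molecule?

A: The barrier, counted from the reactant at its lowest located minimum, moves by 0.9 kcal/mol on the way from the gas phase into a conductor-like polarizable continuum model of acetonitrile, at B3LYP-D3(BJ)/def2-SVP, in electronic energy: the two values count as about the same. The barrier, counted from the reactant at its lowest located minimum, moves by 0.4 kcal/mol on the way from the gas phase into the SMD (solvation model based on density) continuum model of acetonitrile, at B3LYP-D3(BJ)/def2-SVP, in electronic energy: the two values count as about the same.

B: And with the other medium?

A: The barrier, counted from the reactant at its lowest located minimum, moves by 0.5 kcal/mol on the way from the gas phase into a conductor-like polarizable continuum model of toluene, at B3LYP-D3(BJ)/def2-SVP, in electronic energy: the two values count as about the same. The barrier, counted from the reactant at its lowest located minimum, moves by 0.1 kcal/mol on the way from the gas phase into the SMD (solvation model based on density) continuum model of toluene, at B3LYP-D3(BJ)/def2-SVP, in electronic energy: the two values count as about the same.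

B: Where does the step lead in the end?

A: The step ends with a reaction energy of -20.3 kcal/mol in electronic energy between the reactant and the product, each at its lowest located minimum at ωB97M-V/def2-TZVP//B3LYP-D3(BJ)/def2-SVP in the gas phase. The blind forecast of -20.0 kcal/mol for the reaction energy in electronic energy between the reactant and the product, each at its lowest located minimum at ωB97M-V/def2-TZVP//B3LYP-D3(BJ)/def2-SVP in the gas phase turned out 0.3 kcal/mol too high, which counts as a hit. The path has a reaction energy of -21.7 kcal/mol in electronic energy between the minima at the two ends of the path at ωB97M-V/def2-TZVP//B3LYP-D3(BJ)/def2-SVP in the gas phase. The calculation also reports a reaction energy of -23.7 kcal/mol in electronic energy between the minima at the two ends of the path at B3LYP-D3(BJ)/def2-SVP in the gas phase.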